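The azide `Clc1ccc([N:2]=[N+:4]=[N-:7])cc1` carries a chlorine-bearing benzene ring on N2, with N4 in the middle of the nitrogen chain and N7 bare at its end. The chlorine stands para to the azide group on that ring. The alkyne `C[C:6]#[C:8]C(F)(F)F` has two different ends: C6 bears a methyl group and C8 bears a trifluoromethyl group.

Which end of the azide goes to which end of the alkyne? Two bonds form in either case, and N4 takes part in neither of them. Path 2 is drawn as `Clc1ccc([N:2]=[N+:4]=[N-:7])cc1.C[C:6]#[C:8]C(F)(F)F>>C[c:6]1[n:7][n:4][n:2](-c2ccc(Cl)cc2)[c:8]1C(F)(F)F`. In it N2-C8 and N7-C6 form, which joins the aryl nitrogen to the carbon with the trifluoromethyl group. Path 1 is drawn as `Clc1ccc([N:2]=[N+:4]=[N-:7])cc1.C[C:6]#[C:8]C(F)(F)F>>C[c:6]1[n:2](-c2ccc(Cl)cc2)[n:4][n:7][c:8]1C(F)(F)F`. In it N2-C6 and N7-C8 form, which joins the aryl nitrogen to the carbon with the methyl group. Both products contain a five-membered ring of three nitrogens and two carbons.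

What might the structures alone lead one to think? The forecaster reasoned that the trifluoromethyl group would drain electron density from the triple bond and polarize it. It reasoned that the filled pi system of the azide would dominate the orbital interaction, with its weight on N2. The forecaster expected the empty orbital of the alkyne to have its weight on C6. Matching these ends would bring N2 onto C6 and N7 onto C8 along path 1. The forecaster thought that path 2 would also press the aryl ring against the trifluoromethyl group and that this would raise its barrier. The forecaster expected that path 1 would have the lower barrier.

Energies are given in electronic energy at ωB97M-V/def2-TZVP//B3LYP-D3(BJ)/def2-SVP in the gas phase and a barrier is counted from the separated molecules, unless something else is named. The blind forecast that path 1 would have the lower barrier does not hold: the barrier in electronic energy above the separated molecules at ωB97M-V/def2-TZVP//B3LYP-D3(BJ)/def2-SVP in the gas phase on path 1, 18.6 kcal/mol, and that on path 2, 18.6 kcal/mol, are about the same.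

What do the two saddle points look like? For the atoms and bonds at these structures, the charges are IAO charges and the bond orders are of Wiberg's kind, in the IAO basis, at B3LYP-D3(BJ)/def2-SVP. One saddle point shows lengths of 2.27 Å for N2-C6 and 2.12 Å for N7-C8 at the transition state of path 1. At the transition state of path 1, N7-C8 and N2-C6 are about equally far along. The other shows lengths of 2.21 Å for N2-C8 and 2.13 Å for N7-C6 at the transition state of path 2. At the transition state of path 2, N7-C6 and N2-C8 are about equally far along. And where along each path do these structures stand? The transition state is early in both paths.

How is charge shared among the reacting atoms? C6 bears the methyl group and C8 the trifluoromethyl group in both structures, and each atom can be compared across the fork. The calculation places 0.05 e on C6 at the transition state of path 1 and -0.14 e on C8. On the other fork it places 0.02 e on C6 at the transition state of path 2 and -0.11 e on C8. At the terminal nitrogen, the charge on N7 at the transition state of path 2, -0.15 e, is more negative than that at the transition state of path 1, -0.12 e.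

Now the two products. The ring of path 1 joins the aryl nitrogen N2 to C6, and the ring of path 2 joins it to C8. The reaction energy in electronic energy between the separate, relaxed molecules of the two sides at ωB97M-V/def2-TZVP//B3LYP-D3(BJ)/def2-SVP in the gas phase on path 1, -73.1 kcal/mol, is lower than that on path 2, -70.6 kcal/mol.

How far apart do the two barriers lie? The barrier in electronic energy above the separated molecules at ωB97M-V/def2-TZVP//B3LYP-D3(BJ)/def2-SVP in the gas phase of path 2 and that of path 1 lie 0.0 kcal/mol apart, which counts as about the same. Path 2 and path 1 lie too close to name a winner. Another pair of barriers stands on the same two saddle points: the barrier in electronic energy above the separated molecules at B3LYP-D3(BJ)/def2-SVP in the gas phase on path 2, 12.2 kcal/mol, is lower than that on path 1, 13.4 kcal/mol.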